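`CC(C)C1([S@H+:2][Si-:8](C)C)CC1>>CC(C)C1([S:2][SiH:8](C)C)CC1`

`C[Si-:8](C)[S@H+:2]C1(c2cccc(Cl)c2)CC1>>C[SiH:8](C)[S:2]C1(c2cccc(Cl)c2)CC1`

The two reactions shown share their class: either one, taken from left to right as drawn, is a shift of a hydrogen from sulfur to silicon in the Lewis adduct of a silylene with a single thiol molecule, the second half of the insertion into the S-H bond, computed in the gas phase.

The single change between the two structures is one group: an isopropyl group in the isopropyl member, a 3-chlorophenyl group in the 3-chlorophenyl member. On the left-hand side of each reaction stands one molecule with a three-membered carbon ring. One ring carbon bears the changed group and also sulfur S2. S2 carries H2 and a positive formal charge, and it is bonded to silicon Si8, which carries two methyl groups and a negative formal charge. On the right-hand side stands one molecule with no formal charges, and the former H2 sits on Si8. The right-hand side has the Si8-H2 bond that the left-hand side lacks, and the S2-H2 bond is gone. These changes are the same in both members. On each side the ring carbon stands between the changed group and S2, so the group is further off: on none of the atoms S2, Si8 and H2, and next to none of them. In the 3-chlorophenyl member the chlorine is on the phenyl ring, meta to the carbon joined to the three-membered ring.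

Either member's reaction energy is a difference between the reactant and the product, each at its lowest located minimum: right-hand side less left-hand side; a difference of 1.0 kcal/mol or less is too close to call; above that, the lower reaction energy is the more negative or less positive one; the level B3LYP-D3(BJ)/def2-SVP and electronic energy are common to the four reaction energies; the four numbers rest on the structures optimised in the gas phase.

In the gas phase, -52.3 kcal/mol is computed as the reaction energy of the isopropyl member, -53.5 kcal/mol as that of the 3-chlorophenyl member; the difference comes to 1.2 kcal/mol, and the lower value belongs to the 3-chlorophenyl member.

In a conductor-like polarizable continuum model of acetonitrile the isopropyl member shows a reaction energy of -49.8 kcal/mol, the 3-chlorophenyl member one of -49.8 kcal/mol: to the tenth the two values agree, too close to call.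

The difference, the 3-chlorophenyl member's reaction energy less the isopropyl member's, is itself a reaction energy: that of a formal exchange, the 3-chlorophenyl member's reaction run forwards and the isopropyl member's run backwards.

From the gas phase to the conductor-like model of acetonitrile, +2.5 kcal/mol is the shift of the isopropyl member's reaction energy and +3.7 kcal/mol that of the 3-chlorophenyl member's: the difference goes from -1.2 kcal/mol to 0.0 kcal/mol, a change of 1.2 kcal/mol.

In this class, where 123 pairs of 117 reactions are counted, a pair's difference changes by a median of 0.5 kcal/mol, against 4.3 kcal/mol for a reaction energy alone, both as sizes; in eight pairs out of ten the change is 0.9 kcal/mol or less; of 60 pairs with a lower member in the gas phase, that member is still the lower in the conductor-like model of acetonitrile in 38, the other one in none, and the call is too close in 22; this pair was itself counted for the class.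

Looking ahead to the next pair of this class, carry the difference in the gas phase over unchanged; eight times out of ten the difference in the conductor-like model of acetonitrile lies within 0.9 kcal/mol of that; of the 60 ranked pairs the ranking survives in 38; one reaction energy alone shifts by 4.3 kcal/mol in the median, at least double the 0.5 kcal/mol of a difference; agreement between the two settings is counted; the accuracy of the continuum model is a separate matter.

The rule, applied to this pair, misses by 1.2 kcal/mol, outside the 0.9 kcal/mol allowed; the ranking that can be given in the gas phase, with the 3-chlorophenyl member lower, is too close to call in the conductor-like model of acetonitrile.

How often such an estimate holds was counted on some computed cases of the class; for further cases it may hold less often.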